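Start with what hangs on the reacting atoms in `C[S@:5]([CH2:4][C:6](Cl)=[CH2:2])=[N:3]C(=O)c1ccc([N+](=O)[O-])cc1>>C[S:5][N:3](C(=O)c1ccc([N+](=O)[O-])cc1)[CH2:2][C:6](Cl)=[CH2:4]`. S5 carries a methyl group, the doubly bonded N3 and the methylene carbon C4 of a chloroallyl chain; the reactant is drawn with a defined configuration at S5. N3 has one other substituent, a para-nitrobenzoyl group, attached through its carbonyl carbon. C4 is joined to C6, C6 bears the chlorine, and C2 is the terminal methylene, doubly bonded to C6. S5 and N3 carry no formal charge as drawn. As drawn, from left to right, this step is a [2,3] rearrangement of an allyl sulfilimine to an N-allyl sulfenamide.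

Note to self: read the chain from N3 along S5, C4 and C6 to C2. That makes five atoms in an open chain, with N3 and C2 at its two ends. Those two ends are the atoms that get bonded: C2-N3 forms. At the other site, C4-S5 breaks, which takes the chain off sulfur. Inside the allyl unit, C6-C4 rises to a double bond and C2-C6 drops to a single bond. The sulfur-nitrogen bond is drawn double in the reactant and single in the product.

In the product, `[CH2:4]=[C:6](Cl)[CH2:2][N:3]([S:5]C)C(=O)c1ccc([N+](=O)[O-])cc1`, N3 bears three substituents: S5, C2 and the acyl group. S5 now bears the methyl group and N3, and C4 is the new terminal methylene, doubly bonded to C6.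

Barriers from the reactant at its lowest located minimum, in electronic energy, in the gas phase, on geometries optimised at B3LYP-D3(BJ)/def2-SVP. The barrier of this step: 14.4 kcal/mol at B3LYP-D3(BJ)/def2-SVP; 26.1 kcal/mol at ωB97M-V/def2-TZVP; the move, +11.7 kcal/mol. The median move among 70 steps of its class computed alike is +10.6 kcal/mol; eight of ten moves range from +9.0 kcal/mol to +12.0 kcal/mol: this step lies inside that span. Take the barrier at B3LYP-D3(BJ)/def2-SVP of a next step computed alike and add the median of its class; the barrier at ωB97M-V/def2-TZVP should lie within 1.6 kcal/mol of that: in eight of ten cases or more a counted step stayed within the allowance. With no median added, this step's two barriers, 14.4 kcal/mol and 26.1 kcal/mol, are 11.7 kcal/mol apart; the sum comes to 25.0 kcal/mol with the median, 1.1 kcal/mol away: within the allowance. None of the 70 steps counted is this step.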